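`[CH:5]#[N+:3][S-:8].C[C:1](C)=[CH:6]c1ccco1>>C[C:1]1(C)[CH:5]=[N:3][S:8][C@H:6]1c1ccco1`

`[CH:5]#[N+:3][S-:8].C[C:1](C)=[CH:6]CC#N>>C[C:1]1(C)[CH:5]=[N:3][S:8][C@@H:6]1CC#N`

Each of the two reactions drawn here, read from left to right, is a 1,3-dipolar cycloaddition of a nitrile sulfide to an alkene.

The 2-furyl member and the cyanomethyl member differ in one group, the substituent on C6. In the 2-furyl member, a furan ring is joined to C6 through the ring carbon next to its oxygen; in the cyanomethyl member, a methylene links C6 to a cyano group. C6 is an alkene carbon that gains a bond, and the changed group sits directly on it. The rest of the alkene is common to both members: C1 is the other alkene carbon and carries two methyl groups, while C6 also bears one hydrogen. The second molecule is the same nitrile sulfide in both members, a chain of C5, N3 and S8, with a hydrogen on C5, a positive formal charge on N3 and a negative one on S8. Two bonds form in each reaction, C5-C1 and S8-C6, and none breaks as drawn. C1-C6 drops to a single bond, and C5-N3, drawn triple in the nitrile sulfide, is drawn double in the product. Each product is a neutral five-membered ring. Its atoms run C1, C5, N3, S8 and C6, with the two methyl groups on C1 and the changed group on C6.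

Gaps of 1.0 kcal/mol or less are left uncalled; one set of geometries, from B3LYP-D3(BJ)/def2-SVP, serves both levels; the numbers compared are electronic energies in the gas phase; either member's barrier starts from the separated molecules.

The 2-furyl member comes to a barrier of 5.9 kcal/mol at B3LYP-D3(BJ)/def2-SVP, the cyanomethyl member to one of 5.8 kcal/mol; with 0.1 kcal/mol between the two, the barriers are too close to call.

At ωB97M-V/def2-TZVP the calculation gives 12.3 kcal/mol for the 2-furyl member and 10.6 kcal/mol for the cyanomethyl member: the two lie 1.7 kcal/mol apart, and the cyanomethyl member has the lower barrier.

Between B3LYP-D3(BJ)/def2-SVP and ωB97M-V/def2-TZVP the two barriers move by +6.4 kcal/mol (the 2-furyl member) and +4.8 kcal/mol (the cyanomethyl member); with its sign, as the cyanomethyl member's barrier less the 2-furyl member's, the gap reads -0.1 kcal/mol and then -1.7 kcal/mol: a move of 1.6 kcal/mol.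

Taking the counted pairs of the class together, 522 pairs of 364 reactions, a barrier's move has a median size of 5.1 kcal/mol, a gap's move one of 0.4 kcal/mol, and eight of ten gaps move by no more than 0.8 kcal/mol; among the 284 pairs with a called gap at B3LYP-D3(BJ)/def2-SVP the order is the same at ωB97M-V/def2-TZVP for 243, the other way round for none and too close to call for 41; this pair is among those counted.

Where a further pair of the class comes in, take the gap at B3LYP-D3(BJ)/def2-SVP as the estimate of the gap at ωB97M-V/def2-TZVP, usually to within 0.8 kcal/mol; the barriers themselves move at least twice as far: 5.1 kcal/mol in the median against 0.4 kcal/mol; these numbers leave aside how near either level comes to the truth.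

The gap of this pair moves by 1.6 kcal/mol, which lies beyond the 0.8 kcal/mol of eight in ten; at B3LYP-D3(BJ)/def2-SVP the two are too close to call; at ωB97M-V/def2-TZVP the cyanomethyl member has the lower barrier.

How often such an estimate holds was counted on some computed cases of the class; for further cases it may hold less often.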